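`O=[C:10]1[C@H:9]2[C:7](c3ccccc3)=[CH:5][C@@H:8]([O:3]1)[CH:11]=[C:2]2C(F)(F)F>>O=[C:10]=[O:3].FC(F)(F)[c:2]1[cH:9][c:7](-c2ccccc2)[cH:5][cH:8][cH:11]1`

`CO[C:2]1=[CH:11][C@@H:8]2[CH:5]=[C:7](c3ccccc3)[C@H:9]1[C:10](=O)[O:3]2>>O=[C:10]=[O:3].CO[c:2]1[cH:9][c:7](-c2ccccc2)[cH:5][cH:8][cH:11]1`

Read from left to right, both reactions drawn here are of one class: each is a retro-Diels-Alder loss of carbon dioxide from the bicyclic adduct of a 2-pyrone and an alkyne.

The single change between the two structures is the group on C2: the trifluoromethyl member carries a trifluoromethyl group on that atom, the methoxy member a methoxy group bound through its oxygen. The rest of the skeleton is common to both. Each reactant is a bicyclic lactone with two bridgehead carbons, C9 and C8, each bearing one hydrogen. Three two-atom bridges join these bridgeheads. The ester bridge has its carbonyl carbon C10 attached to C9 and its ring oxygen O3 attached to C8. A second bridge consists of C7 and C5, doubly bonded to each other, with a phenyl group on C7, and with C7 attached to C9. The third consists of C2 and C11, also doubly bonded, with C2 attached to C9 and C11 attached to C8.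

In each reaction two bonds break, C9-C10 and C8-O3. O3-C10 rises to a double bond, so the ester bridge departs as carbon dioxide, made of C10, O3 and the carbonyl oxygen. The varied group stands next to an atom that loses a bond: C2 is bonded to C9, and it belongs to neither breaking bond. The other product is a biphenyl. Its new benzene ring is made of C9, C7, C5, C8, C11 and C2, with the phenyl group on C7, the varied group on C2, and hydrogens on the remaining four carbons.

All barriers here are electronic energies from one level, B3LYP-D3(BJ)/def2-SVP; the zero of both barriers is the reactant at its lowest located minimum; one set of geometries, from the gas phase, serves both media; at 1.0 kcal/mol or less a gap counts as too close to call. In the gas phase, the trifluoromethyl member has a barrier of 14.0 kcal/mol and the methoxy member one of 11.5 kcal/mol; between the two lies a gap of 2.5 kcal/mol, the methoxy member being the lower. The barriers in a conductor-like polarizable continuum model of toluene are 13.7 kcal/mol for the trifluoromethyl member and 10.4 kcal/mol for the methoxy member; between the two lies a gap of 3.3 kcal/mol, the methoxy member being the lower. The change from the gas phase to the conductor-like model of toluene moves the trifluoromethyl member's barrier by -0.3 kcal/mol and the methoxy member's by -1.1 kcal/mol: the gap (the methoxy member's barrier less the trifluoromethyl member's) goes from -2.5 kcal/mol to -3.3 kcal/mol and so moves by 0.8 kcal/mol. Over 329 counted pairs, made of 247 reactions of this class, by size, the median move is 0.5 kcal/mol for a barrier and 0.2 kcal/mol for a gap, and eight gaps of ten move by 0.4 kcal/mol or less; where the gap is called in the gas phase, in 129 pairs, the order holds in the conductor-like model of toluene in 115, turns in none and is too close to call in 14; this pair is among those counted. For a further pair of this class, the estimate of the gap in the conductor-like model of toluene is the gap in the gas phase, to within 0.4 kcal/mol in eight cases of ten; a barrier by itself moves by 0.5 kcal/mol in the median, at least twice as far as a gap (0.2 kcal/mol); none of these numbers says how accurate the continuum model is. Here the gap moves by 0.8 kcal/mol, which is beyond the allowance of 0.4 kcal/mol; the methoxy member has the lower barrier in the gas phase and in the conductor-like model of toluene alike: the order holds.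

How often such an estimate holds was counted on some computed cases of the class; for further cases it may hold less often.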